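I start where the forecaster started: with the structures, the bonds that change and the question, and with no number at all. It could see what is drawn. It could see no energy, no distance and no bond order. The step as drawn is `O=c1o[cH:4][cH:9][cH:1][cH:7]1.FC(F)(F)c1ccc([C:3]#[CH:5])cc1>>O=C1O[C@H:4]2[CH:9]=[CH:1][C@@H:7]1[C:3](c1ccc(C(F)(F)F)cc1)=[CH:5]2`.

The step drawn here, read from left to right, is a Diels-Alder reaction of a 2-pyrone with an alkyne.

Partner A is `O=c1[cH:7][cH:1][cH:9][cH:4]o1`, which bears C1, C4, C7 and C9, and partner B is `[CH:5]#[C:3]c1ccc(C(F)(F)F)cc1`, which bears C3 and C5.

I read the labels before anything else. C4 carries the ring oxygen. C7 is bonded to the carbonyl carbon. C9 and C1 lie between C4 and C7 in the ring. On the alkyne, C3 carries the aryl ring with its trifluoromethyl group, and C5 is the terminal carbon with its hydrogen. The new bonds are C7-C3 and C4-C5. C3-C5 is a triple bond on the left and a double bond on the right. C1-C9 is a double bond in the product. The lactone link between C4 and C7 stays in the product. That is all the drawing gives me, and I commit to it.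

Now the forecaster's line, told from the structures alone. I keep every number back until it is told. The forecaster reasoned that the lactone would make the diene electron-poor. It reasoned that the trifluoromethylphenyl group would make the alkyne electron-poor too. The forecaster concluded that neither partner would be strongly activated toward the other. It argued that an alkyne would be a poorer partner than an alkene because its linear geometry would have to bend. The forecaster expected a barrier above that of an activated case.

Then the two ends of the alkyne. The forecaster reasoned that the aryl group would stabilise partial charge or radical character at C3. Bond formation at C3 should lag for that reason. It argued, mistakenly, that the oxygen on C4 would make C4 the more nucleophilic end of the diene; that oxygen in fact makes the far end, C7, the more nucleophilic one. On that mistaken premise, the forecaster expected C4 to pair with the electrophilic terminal carbon C5. So C4-C5 should be the shorter distance at the saddle point, and C7-C3 should be the longer one.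

Last, the position of the saddle point on the path. The forecaster judged that an exergonic step between mismatched partners would pass through a point roughly midway. The forecaster concluded that the transition state would be central.

Now I turn to the calculation. Is there one saddle point to talk about? The optimised structure carries a single imaginary frequency of 525i cm-1. The path has a single stage.

I need the energy convention next. The level is ωB97M-V/def2-TZVP//B3LYP-D3(BJ)/def2-SVP in the gas phase and the energies are given in free energy (harmonic, 1 M), unless something else is named; a barrier is counted from the complex of the two partners. The path ends with a reaction energy of -26.0 kcal/mol in free energy (harmonic, 1 M) between the minima at the two ends of the path at ωB97M-V/def2-TZVP//B3LYP-D3(BJ)/def2-SVP in the gas phase.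

How high is the climb? With the saddle point and the minima on both sides kept as optimised at B3LYP-D3(BJ)/def2-SVP, the barrier in free energy (harmonic, 1 M) above the complex of the two partners in the gas phase comes to 27.4 kcal/mol at B3LYP-D3(BJ)/def2-SVP, 28.9 kcal/mol at B3LYP-D3(BJ)/def2-TZVP, 30.2 kcal/mol at M06-2X/6-311+G(d,p), 32.5 kcal/mol at ωB97X-D/def2-TZVP and 31.0 kcal/mol at ωB97M-V/def2-TZVP. The blind forecast of 31.0 kcal/mol for the barrier in free energy (harmonic, 1 M) above the complex of the two partners at ωB97M-V/def2-TZVP//B3LYP-D3(BJ)/def2-SVP in the gas phase was exactly right, which counts as a hit.

On the frontier orbitals, the gap from the HOMO of partner A to the LUMO of partner B at B3LYP-D3(BJ)/def2-SVP, 5.0 eV, and the gap from the HOMO of partner B to the LUMO of partner A at B3LYP-D3(BJ)/def2-SVP, 5.1 eV, are about the same.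

Now the geometry of the saddle point, one new bond at a time. I begin at the aryl-bearing carbon, where the optimised structure has a C7-C3 distance of 2.54 Å at the transition state. The forecast of 2.45 Å for C7-C3 was 0.09 Å too short, which counts as a hit.

At the terminal carbon I read a C4-C5 distance of 1.99 Å. The forecast of 2.15 Å for C4-C5 was 0.16 Å too long.

For scale I need the finished bonds. The product end of the path has a C7-C3 distance of 1.53 Å at the product end of the path and a C4-C5 distance of 1.52 Å.

Charges are IAO charges and bond orders are Wiberg bond orders in the IAO basis, at B3LYP-D3(BJ)/def2-SVP. With that settled, how far have the bonds come? The saddle point has a bond order of 0.21 for C7-C3 at the transition state and a bond order of 0.47 for C4-C5. The old alkyne bond stands at a bond order of 2.37 for C3-C5. Around the ring of partner A I find a bond order of 1.44 for C1-C9, a bond order of 1.45 for C7-C1 and a bond order of 1.30 for C9-C4.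

What moves in the mode that crosses the saddle? Of the stretching of the two forming bonds in the imaginary mode, C4-C5 makes up 82%. At the transition state, C4-C5 is further along than C7-C3.

I put this in progress terms. C7-C3 has made 22% of its change in bond order at the transition state, and C4-C5 has made 47% of its change in bond order. The two forming bonds have made 34% of their change in bond order on average. The blind forecast that the transition state would be central does not hold: the transition state is early.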